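The bonds to be made and broken in `O=C[C@H]1[N:2]([CH3:8])[CH2:9]1>>O=C[C@H]1[N+:2]([CH2-:8])=[CH:9]1.[H][H]` are H8-H9, which forms, and C8-H8 and C9-H9, which break: how large is the barrier of this step, how does it stand among the steps of its class, and what is to be allowed for on a next step of that class?

The bonds that change in this step: a hydrogen-hydrogen bond forms, two carbon-hydrogen bonds break and a carbon-nitrogen single bond becomes a double bond; the members of its class, steps that start from one molecule, drawn from two public data sets and recomputed here, share this pattern. Membership goes by the changing bonds and by which of them share an atom, not by what else the molecule bears; the largest member has 7 non-hydrogen atoms.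

The reactant `[CH3:8][N:2]1[CH2:9][C@H]1C=O` is an aziridine, a three-membered ring of N2, C9 and a third carbon, and it carries no formal charge. That third carbon is a stereocentre and bears one hydrogen and a formyl group. Outside the ring, N2 bears the methyl group C8, and H8 is one of the three hydrogens on C8. C9 is the ring methylene carbon, and H9 is one of its two hydrogens. C8 and C9 are each bonded to N2 and not to each other, so H8 and H9 start on two different carbons. The two hydrogens leave as one molecule of dihydrogen, `[H][H]`. In the other product, `[CH2-:8][N+:2]1=[CH:9][C@H]1C=O`, N2 is drawn with a positive charge and a double bond to C9 inside the ring, C9 bears a single hydrogen, and C8 is a methylene end with a negative charge.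

Electronic energies in the gas phase, barriers from the minimum at the reactant end of the path; both levels on geometries from B3LYP-D3(BJ)/def2-SVP. This step's barrier reads 83.6 kcal/mol at B3LYP/def2-SVP and 82.0 kcal/mol at B3LYP-D3(BJ)/def2-SVP, a move by -1.6 kcal/mol. In its class, 49 steps computed alike, the same change comes to -1.6 kcal/mol in the median and to between -2.1 kcal/mol and -1.2 kcal/mol in eight of ten: this step lies inside that span. Take the barrier at B3LYP/def2-SVP of a next step computed alike and add the median of its class; the barrier at B3LYP-D3(BJ)/def2-SVP should lie within 0.5 kcal/mol of that: of the steps counted, eight of ten or more bear that out. If nothing is added, this step's barrier at B3LYP/def2-SVP is 1.6 kcal/mol off the one at B3LYP-D3(BJ)/def2-SVP; the class's median added gives a sum of 82.0 kcal/mol, 0.0 kcal/mol away: within the allowance. The 49 steps counted include this step.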